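`Cl[C:7]1=[CH:6][CH:3]=[CH:8]C1.FC(F)[CH:9]=[O:1]`

Six atoms make up the ring in which the bonds change: C7, C6, C3 and C8 of the chlorinated five-membered ring, and C9 and O1 of the aldehyde. The case is best read from the reaction as drawn for the difluoromethyl member, `Cl[C:7]1=[CH:6][CH:3]=[CH:8]C1.FC(F)[CH:9]=[O:1]>>FC(F)[C@H:9]1[C@@H:8]2C[C@@:7](Cl)([CH:6]=[CH:3]2)[O:1]1`. The diene `Cl[C:7]1=[CH:6][CH:3]=[CH:8]C1` is common to both members of this pair. Its partner is `[O:1]=[CH:9]C(F)F` in the one and `CCC[CH:9]=[O:1]` in the other. C8-C9 and C7-O1 form in the same step. C9-O1 drops to a single bond, C8-C3 and C6-C7 each drop to a single bond, and C3-C6 rises to a double bond. The methylene carbon between C7 and C8 ends up as a bridge of one atom, with C3 and C6 forming one bridge of two atoms, and C9 and O1 the other. Chlorine stays on C7 throughout.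

One thing differs between the two reactions: the group on C9. That group stands directly on a reacting atom, one that receives a new bond to C8 and whose link to O1 drops to a single bond. The other new bond, C7-O1, reaches C9 only through O1. Three questions are open. How high is the barrier with each group? How do the two new bonds stand at each transition state? Where does each reaction end?

For the energies, what follows is electronic energy at ωB97M-V/def2-TZVP on geometries from B3LYP-D3(BJ)/def2-SVP in the gas phase, with each barrier counted from the separated molecules, wherever nothing else is named. With the change of group in place, from the difluoromethyl member to the propyl member the barrier in electronic energy above the separated molecules at ωB97M-V/def2-TZVP//B3LYP-D3(BJ)/def2-SVP in the gas phase goes up by 8.1 kcal/mol, from 12.8 kcal/mol to 20.9 kcal/mol.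

The transition states come next, and the bond orders are of Wiberg's kind, in the IAO basis, at B3LYP-D3(BJ)/def2-SVP. The bond to ask about at the outset is C8-C9, the one that forms at the carbon bearing the group, and it is read against C7-O1. In the first of the pair, at the transition state of the difluoromethyl member, C7-O1 is less advanced than C8-C9. The second member gives the parallel statement: at the transition state of the propyl member, C7-O1 is less advanced than C8-C9. Bond by bond, the two members are about the same in the mean share of their change in bond order that the two forming bonds have made, the share of its change in bond order that C8-C9 has made and the share of its change in bond order that C7-O1 has made, all at the transition state.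

How evenly do the two new bonds change in each case? In the calculation, the synchronicity at the transition state of the difluoromethyl member, 0.68, is smaller than that at the transition state of the propyl member, 0.75. And where along the path does the saddle point stand? Here the transition state is central in both members.

The step ends in the bridged products `FC(F)[C@@H]1O[C@]2(Cl)C=C[C@H]1C2` and `CCC[C@@H]1O[C@]2(Cl)C=C[C@H]1C2`. For these two, the reaction energy in electronic energy between the separate, relaxed molecules of the two sides at ωB97M-V/def2-TZVP//B3LYP-D3(BJ)/def2-SVP in the gas phase for the difluoromethyl member, -19.2 kcal/mol, is lower than that for the propyl member, -12.3 kcal/mol.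

A second pair of barriers stands beside the first, from the method that supplied the geometries: the barrier in electronic energy above the separated molecules at B3LYP-D3(BJ)/def2-SVP in the gas phase for the difluoromethyl member, 8.7 kcal/mol, is lower than that for the propyl member, 18.1 kcal/mol.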